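`C[C-:3](C)/[NH+:8]=[N:7]/O.[CH4:5]`

In the first molecule two methyl groups sit on C3, which carries a formal negative charge; next to it stands N8, with one hydrogen and a formal positive charge, and beyond N8 lies N7, which bears a hydroxyl group and is joined to N8 by a double bond. The second molecule is methane, with C5 as its carbon and H5 as the one of its four hydrogens that moves. The reaction as drawn is `C[C-:3](C)/[NH+:8]=[N:7]/O.[CH4:5]>>C[C:3](C)([NH:8][NH:7]O)[CH3:5]`. The steps classed with this one are steps that start from two molecules, taken from a public data set and computed anew; they share one pattern of bonds with it: a carbon-carbon bond forms, a hydrogen-nitrogen bond forms, a carbon-hydrogen bond breaks and a nitrogen-nitrogen double bond becomes a single bond. In the steps of one class the same bonds change and the same ones share an atom; the members have at most 9 non-hydrogen atoms. The formal charges on C3 and N8 cancel within the first molecule, and methane carries none, so both reactants are neutral overall. C3 and N7 are the two atoms that receive new partners, and they stand at the ends of a chain of three heavy atoms, C3, N8 and N7. Methane is split across this chain: C5-H5 breaks, C3-C5 forms and N7-H5 forms. The product `C[C:3](C)([CH3:5])[NH:8][NH:7]O` bears no formal charge: C3 now carries three methyl groups beside N8, a single bond links N8 to N7, and N7 bears the former H5 beside its hydroxyl group. On geometries from B3LYP-D3(BJ)/def2-SVP throughout: electronic energies in the gas phase, with barriers from the separated molecules. 49.0 kcal/mol at B3LYP/def2-SVP, 43.4 kcal/mol at B3LYP-D3(BJ)/def2-SVP: this step's barrier moves by -5.6 kcal/mol between the two. Over 44 steps of the class, computed alike, that change has a median of -5.6 kcal/mol; its middle eight tenths run from -6.8 kcal/mol to -4.4 kcal/mol: this step lies inside that span. For a next step of this class computed alike, add the class's median to its barrier at B3LYP/def2-SVP and allow 1.2 kcal/mol either way for the barrier at B3LYP-D3(BJ)/def2-SVP: in the class itself that held for eight of ten or more of the steps. Taken as it is, this step's barrier at B3LYP/def2-SVP misses the one at B3LYP-D3(BJ)/def2-SVP by 5.6 kcal/mol; once the median is added the distance is 0.0 kcal/mol (the sum: 43.4 kcal/mol): within the allowance. This step is itself among the 44 steps counted.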